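Start with what sits at the reacting atoms: one molecule has a single carbon bearing a hydroxyl group and three hydrogens, and the other has an imine carbon bearing two methyl groups and an imine nitrogen bearing a cyclopentyl group. The reaction as drawn is `[CH3:7][OH:8].C[C:5](C)=[N:2]C1CCCC1>>[CH2:7]=[O:8].C[CH:5](C)[NH:2]C1CCCC1`. As drawn, from left to right, this step is an uncatalysed transfer of two hydrogens from an alcohol to an imine.

The alcohol is methanol, `[CH3:7][OH:8]`. C7 carries three hydrogens, one of them named H7, and is bonded to O8, which carries H8. The two hydrogens that move start on neighbouring atoms, one on carbon and one on oxygen. The imine is `C[C:5](C)=[N:2]C1CCCC1`. C5 carries the two methyl groups and a double bond to N2, and N2 carries the cyclopentyl group, a five-membered ring of carbons. Neither C5 nor N2 has a hydrogen as drawn. All the species in the drawn reaction are neutral.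

H7 moves from C7 to C5: the H7-C7 bond breaks and the H7-C5 bond forms. H8 moves from O8 to N2: the O8-H8 bond breaks and the H8-N2 bond forms. That makes two bonds that form and two that break, and two further bonds change their order: C7-O8 rises to a double bond, and C5-N2 drops to a single bond. The bonds to the methyl groups and to the cyclopentyl group stay out of the list of changes.

What comes out is formaldehyde, `[CH2:7]=[O:8]`, with two hydrogens left on C7 and none on O8, and the secondary amine `C[CH:5](C)[NH:2]C1CCCC1`, in which C5 now bears the former H7 and N2 now bears the former H8.

Geometries from B3LYP-D3(BJ)/def2-SVP; on them electronic energies in the gas phase, barriers from the separated molecules. -7.8 kcal/mol: by so much this step's barrier moves from B3LYP/def2-SVP, 24.6 kcal/mol, to B3LYP-D3(BJ)/def2-SVP, 16.8 kcal/mol. In its class, 62 steps computed alike, the same change comes to -6.7 kcal/mol in the median and to between -8.2 kcal/mol and -5.8 kcal/mol in eight of ten: this step lies inside that span. The barrier at B3LYP/def2-SVP with the class's median added came within 1.5 kcal/mol of the barrier at B3LYP-D3(BJ)/def2-SVP in eight of ten or more of these steps: allow for as much on a next step of the class. For this step too the sum came within the allowance: 17.9 kcal/mol, 1.1 kcal/mol from its barrier at B3LYP-D3(BJ)/def2-SVP; taken as it is, the barrier at B3LYP/def2-SVP misses that at B3LYP-D3(BJ)/def2-SVP by 7.8 kcal/mol; this step is itself among the 62 steps counted. This step's barrier is better taken from ωB97M-V/def2-TZVP, which on the same geometries gives 28.2 kcal/mol.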